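Exam question: follow the step `[N-:5]=[N+:4]=[O:7].CC(C)(C)[C:6]1=[CH:3]CCC1>>CC(C)(C)[C@:6]12CCC[C@H:3]1[N:5]=[N:4][O:7]2` along its path, from the structures to its barrier and its reaction energy.

Answer. The alkene partner is `CC(C)(C)[C:6]1=[CH:3]CCC1`, and its double bond joins C6 and C3 in a five-membered ring. C6 carries the tert-butyl group and bears no hydrogen; its other neighbours are C3 and a ring methylene. C3 bears one hydrogen, and its other neighbours are C6 and a ring methylene. The second partner is `[N-:5]=[N+:4]=[O:7]`, a chain of three atoms: N5 at one end with the formal negative charge, N4 in the middle with the formal positive charge, O7 at the other end.

Two bonds form, O7-C6 and N5-C3. The oxygen therefore goes to the carbon with the tert-butyl group, and the terminal nitrogen goes to the carbon with the hydrogen. C6-C3 drops to a single bond, and O7-N4 drops to a single bond. The product `CC(C)(C)[C@]12CCC[C@H]1N=NO2` holds a second five-membered ring, fused to the carbocycle, and its two fusion carbons are drawn with a defined configuration. The step drawn here, read from left to right, is a 1,3-dipolar cycloaddition of nitrous oxide to an alkene.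

For the path, here the level is B3LYP-D3(BJ)/def2-SVP in the gas phase, energies are told in electronic energy and a barrier is measured from the complex of the two partners, save where something else is named. Throughout, the bond orders are of Wiberg's kind, in the IAO basis and the charges are IAO charges. The path has a single stage.

The bonds to watch along the path are O7-C6 and N5-C3. In the calculation, the point at 24% of the stretch of the path in which the bonds change has an electronic energy at B3LYP-D3(BJ)/def2-SVP in the gas phase of 22.2 kcal/mol above the complex of the two partners, with 2.34 Å for O7-C6 (bond order 0.14), 2.20 Å for N5-C3 (0.22).

Where does the transition state lie? On this path, 40% of the stretch of the path in which the bonds change lies before the transition state. Judged by how far the bond changes have come at the transition state, 36% on average (under 40% early, over 60% late), the transition state is early; the per cent of the stretch says where it lies on the way, which is another measure.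

How high is the barrier? The summit of the path gives a 24.5 kcal/mol barrier at B3LYP-D3(BJ)/def2-SVP in the gas phase, in electronic energy, above the complex of the two partners. Beside it stands a 28.6 kcal/mol barrier at ωB97M-V/def2-TZVP//B3LYP-D3(BJ)/def2-SVP in the gas phase, in electronic energy, above the complex of the two partners.

Past the transition state, the bonds to look at are again O7-C6 and N5-C3. There, the point at 74% of the stretch of the path in which the bonds change has an electronic energy at B3LYP-D3(BJ)/def2-SVP in the gas phase of 11.5 kcal/mol above the complex of the two partners, with 1.89 Å for O7-C6 (bond order 0.60), 1.63 Å for N5-C3 (0.84). The point at 74% of that stretch is not the path's end: its energy stands 19.8 kcal/mol above the minimum at the product end of the path. The step has a -8.3 kcal/mol reaction energy at B3LYP-D3(BJ)/def2-SVP in the gas phase, in electronic energy, between the minima at the two ends of the path.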